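Seeing `CO[CH:4]=[CH2:2].Clc1ccc([C:3](=[O:9])[O:7][OH:10])cc1>>CO[C@H:4]1[CH2:2][O:10]1.Clc1ccc([C:3]([OH:9])=[O:7])cc1`, the forecaster thought of one oxygen passing from a peroxide to a double bond. As drawn, from left to right, this step is an epoxidation of an alkene by a peracid (the Prilezhaev reaction). Partner A is `[CH2:2]=[CH:4]OC`, which bears C2 and C4, and partner B is `[O:9]=[C:3]([O:7][OH:10])c1ccc(Cl)cc1`, which bears C3, H10, O7, O9 and O10.

What can be read off the drawing alone? C2 is the methylene end of the double bond, and C4 carries the methoxy group. C2-O10 and C4-O10 form, O10-O7 breaks, O10-H10 breaks and H10-O9 forms.

What could structures alone tell about the energy and the shape of the saddle point? The forecaster reasoned that the methoxy group on C4 pushed electron density into the double bond. It reasoned that this would make the alkene a better nucleophile toward the electrophilic oxygen. The forecaster thought the para-chloro substituent would make that oxygen a slightly better electrophile. The forecaster expected partial positive character on C4 as the oxygen approached. The bond from C4 to O10 should therefore be the longer one. C2 should bond to O10 somewhat earlier. The forecaster reasoned that a weak peroxide bond and a strongly exothermic reaction would put the transition state early. It expected the forming bonds to be still long at that point. The forecaster judged both partners activated and guessed a figure for the barrier from that.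

Each of these claims needs a number of its own. What marks the computed structure as a saddle point in the first place? The optimised structure has a single imaginary frequency of 421i cm-1.

How close has the oxygen come to the methylene end? The calculation sets C2-O10 measuring 1.45 Å at the product end of the path beside C2-O10 measuring 2.05 Å at the transition state. The forecast of 2.02 Å for C2-O10 came out 0.03 Å too short, which counts as a hit.

And the carbon with the methoxy group? Here the calculation sets C4-O10 measuring 1.43 Å at the product end of the path beside C4-O10 measuring 2.37 Å at the transition state. The forecast of 2.30 Å for C4-O10 came out 0.07 Å too short, which counts as a hit.

Distances to the carbons are only part of the matter, for the oxygen also has to leave its old neighbours. What happens at the bond that must break? Here stand O10-O7 measuring 1.42 Å at the reactant end of the path and O10-O7 measuring 1.81 Å at the transition state. What has to be known about the hydrogen? H10-O9 at the transition state, 1.67 Å, is longer than O10-H10, 1.00 Å.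

Lengths of different bonds are hard to compare directly, so what common yardstick is there for how far each change has gone? By bond order is meant the Wiberg bond order in the IAO basis, by charge the IAO charge, at B3LYP-D3(BJ)/def2-SVP. On that yardstick, C2-O10 has made 36% of its change in bond order at the transition state, and C4-O10 has made 15% of its change in bond order. For the peroxide link, O10-O7 has made 45% of its change in bond order. The hydrogen stands apart: O10-H10 has made 5% of its change in bond order, and H10-O9 has made 11% of its change in bond order. Over the whole set, the several forming and breaking bonds have made 22% of their change in bond order on average. The blind forecast that the transition state would be early holds: the saddle point is early.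

Is there any resting point on the way? The path runs in two stages through a single transition state, with no minimum between them.

How much charge has passed between the molecules at the saddle point? Partner A has given up 0.35 e of charge at the transition state, and partner B has taken up 0.35 e of charge at the transition state.

That leaves the energy, and a sceptic asks for its terms before its value. Here the level is ωB97M-V/def2-TZVP//B3LYP-D3(BJ)/def2-SVP in the gas phase, energies are told in electronic energy and a barrier is measured from the complex of the two partners, save where something else is named. Between the two ends, the calculation finds a reaction energy that comes to -54.7 kcal/mol between the minima at the two ends of the path, in electronic energy at ωB97M-V/def2-TZVP//B3LYP-D3(BJ)/def2-SVP in the gas phase.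

How high is the climb to the saddle point, and how much of the answer rests on the choice of method? Keeping the structures of the saddle point and of the minima on both sides as B3LYP-D3(BJ)/def2-SVP gave them, the barrier in electronic energy above the complex of the two partners in the gas phase is 15.0 kcal/mol at B3LYP-D3(BJ)/def2-SVP, 28.2 kcal/mol at M06-2X/def2-TZVP, 21.4 kcal/mol at ωB97X-D/6-311+G(d,p), 23.6 kcal/mol at ωB97X-D/def2-SVP and 24.7 kcal/mol at ωB97M-V/def2-TZVP. The blind forecast of 13.0 kcal/mol for the barrier in electronic energy above the complex of the two partners at ωB97M-V/def2-TZVP//B3LYP-D3(BJ)/def2-SVP in the gas phase came out 11.7 kcal/mol too low.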